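`C[N+:2](=[CH2:7])[N-:3]C(=O)C(F)(F)F.FC(F)C[C:9]#[CH:6]`

As drawn, the first reactant carries a methyl group on N2, which is double-bonded to the methylene end C7, and a trifluoroacetyl group on N3. The second reactant is a terminal alkyne: C6 bears its hydrogen, and C9 bears a methylene that leads to a difluoromethyl end. The reaction is `C[N+:2](=[CH2:7])[N-:3]C(=O)C(F)(F)F.FC(F)C[C:9]#[CH:6]>>C[N:2]1[CH2:7][C:9](CC(F)F)=[CH:6][N:3]1C(=O)C(F)(F)F`. New bonds form at C7-C9 and N3-C6, C7-N2 drops to a single bond, and C6-C9 drops to a double bond. The product holds a five-membered ring.

The step drawn here, read from left to right, is a 1,3-dipolar cycloaddition of an azomethine imine to an alkyne.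

The forecaster reasoned that the trifluoroacetyl group would pull electron density from N3 and make this reactant the electron-poor partner. The forecaster judged the alkyne electron-neutral and expected a real electronic match between the two. The forecaster argued that only hydrogens on C7 would leave the approach to C9 open. The forecaster inferred the height of the barrier from this match and this open approach. The forecaster reasoned that the ring closure would release energy because two strong sigma bonds would replace a weak pi bond of the alkyne and the charge separation of the dipole.

How high the barrier stands depends on what is counted. Unless something else is named, an energy here is an electronic energy at ωB97M-V/def2-TZVP on geometries from B3LYP-D3(BJ)/def2-SVP in the gas phase and a barrier is counted from the separated molecules. The calculation finds a saddle point with a 12.2 kcal/mol barrier above the separated molecules, in electronic energy at ωB97M-V/def2-TZVP//B3LYP-D3(BJ)/def2-SVP in the gas phase. The blind forecast of 15.0 kcal/mol for the barrier in electronic energy above the separated molecules at ωB97M-V/def2-TZVP//B3LYP-D3(BJ)/def2-SVP in the gas phase proved 2.8 kcal/mol too high.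

With zero-point energy the figure is a 13.4 kcal/mol barrier above the separated molecules, in electronic energy with zero-point energy at ωB97M-V/def2-TZVP//B3LYP-D3(BJ)/def2-SVP in the gas phase. The enthalpy of activation is the enthalpy difference between the saddle point and the separated molecules, which brings zero-point and thermal terms onto the electronic energy. In enthalpy the step shows a 13.0 kcal/mol barrier above the separated molecules, in enthalpy at ωB97M-V/def2-TZVP//B3LYP-D3(BJ)/def2-SVP in the gas phase. Going from electronic energy to enthalpy at B3LYP-D3(BJ)/def2-SVP in the gas phase moves the barrier, counted from the separated molecules, by 0.8 kcal/mol: the two values count as about the same.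

Free energy comes next, and the harmonic treatment gives a 26.9 kcal/mol barrier above the separated molecules, in free energy (harmonic, 1 atm) at ωB97M-V/def2-TZVP//B3LYP-D3(BJ)/def2-SVP in the gas phase. With the low modes after Grimme, the figure is a 27.6 kcal/mol barrier above the separated molecules, in free energy (low modes after Grimme, 1 atm) at ωB97M-V/def2-TZVP//B3LYP-D3(BJ)/def2-SVP in the gas phase. A change of standard state brings a 25.0 kcal/mol barrier above the separated molecules, in free energy (harmonic, 1 M) at ωB97M-V/def2-TZVP//B3LYP-D3(BJ)/def2-SVP in the gas phase. The low-mode treatment on that same standard state brings a 25.7 kcal/mol barrier above the separated molecules, in free energy (low modes after Grimme, 1 M) at ωB97M-V/def2-TZVP//B3LYP-D3(BJ)/def2-SVP in the gas phase.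

The structures stay fixed while the method of the energy varies. One set of structures, the saddle point and the minima on both sides as optimised at B3LYP-D3(BJ)/def2-SVP, gives a barrier in electronic energy above the separated molecules in the gas phase of 5.3 kcal/mol at B3LYP-D3(BJ)/def2-SVP, 11.0 kcal/mol at B3LYP-D3(BJ)/def2-TZVP, 8.1 kcal/mol at M06-2X/6-31G(d), 9.5 kcal/mol at PBE0-D3(BJ)/def2-TZVP and 12.2 kcal/mol at ωB97M-V/def2-TZVP. Taken one at a time, from B3LYP-D3(BJ)/def2-SVP to M06-2X/6-31G(d)//B3LYP-D3(BJ)/def2-SVP the barrier, counted from the separated molecules, rises by 2.8 kcal/mol; both barriers are in electronic energy in the gas phase. Next, from B3LYP-D3(BJ)/def2-SVP to PBE0-D3(BJ)/def2-TZVP//B3LYP-D3(BJ)/def2-SVP the barrier, counted from the separated molecules, rises by 4.2 kcal/mol; both barriers are in electronic energy in the gas phase. Finally, from B3LYP-D3(BJ)/def2-SVP to B3LYP-D3(BJ)/def2-TZVP//B3LYP-D3(BJ)/def2-SVP the barrier, counted from the separated molecules, rises by 5.7 kcal/mol; both barriers are in electronic energy in the gas phase.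

The step leads to the ring. The path closes with a reaction energy that comes to -55.5 kcal/mol between the minima at the two ends of the path, in electronic energy at ωB97M-V/def2-TZVP//B3LYP-D3(BJ)/def2-SVP in the gas phase. The calculation also holds a reaction energy that comes to -55.4 kcal/mol between the minima at the two ends of the path, in electronic energy at B3LYP-D3(BJ)/def2-SVP in the gas phase. The step further has a reaction energy that comes to -58.9 kcal/mol between the separate, relaxed molecules of the two sides, in electronic energy at ωB97M-V/def2-TZVP//B3LYP-D3(BJ)/def2-SVP in the gas phase. The blind forecast of -52.0 kcal/mol for the reaction energy in electronic energy between the separate, relaxed molecules of the two sides at ωB97M-V/def2-TZVP//B3LYP-D3(BJ)/def2-SVP in the gas phase proved 6.9 kcal/mol too high.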